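Start from what hangs on the reacting atoms in `O=[c:5]1[o:4][c:8](C2CCC2)[n:2][s:7]1>>O=[C:5]=[O:4].C1CC([C:8]#[N+:2][S-:7])C1`. C8 carries a cyclobutane ring, joined through one of its carbons, and that carbon has one hydrogen. C5 carries the unlabelled carbonyl oxygen outside the ring. O4, N2 and S7 carry nothing beyond their ring neighbours. That is the whole substitution pattern to keep in mind: a cyclobutane on one side of the ring, a carbonyl oxygen on the other.

As drawn, from left to right, this step is a loss of carbon dioxide from a 1,3,4-oxathiazol-2-one to a nitrile sulfide.

The ring of `O=[c:5]1[o:4][c:8](C2CCC2)[n:2][s:7]1` has five members, and the cyclobutane attached to it has four. Going round the heterocycle: C5 is bonded to O4 and S7, O4 to C8, C8 to N2, and N2 to S7. Two bonds break, C8-O4 and S7-C5. Cutting those two splits the ring into a fragment with C5 and O4 and a fragment with C8, N2 and S7. No bond forms between atoms that were apart in the reactant, so one molecule goes in and two come out.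

The first fragment, with the carbonyl oxygen still on C5, is `O=[C:5]=[O:4]`, where C5 has a double bond to each oxygen. C5-O4 gains double-bond character. The second fragment is `[S-:7][N+:2]#[C:8]C1CCC1`, a chain of C8, N2 and S7 with the cyclobutane still on C8. C8-N2 is drawn there as a triple bond, N2 has a formal plus charge and S7 a formal minus charge, and the two cancel. The nitrogen-sulfur bond stays in place, and so does the bond from C8 to the cyclobutane ring.

Neighbour count on the drawn atoms, as a check: C5 goes from three neighbours to two, C8 from three to two, O4 from two to one, S7 from two to one, and N2 has two on both sides of the arrow.

Now the path between these two ends: how far have C8-O4 and S7-C5 come at the saddle point?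

Energies are electronic, at B3LYP-D3(BJ)/def2-SVP in the gas phase, counted from the minimum at the reactant end of the path; how far a bond has come means the share made of its change in Wiberg bond order between the path's two ends. The barrier comes to 32.7 kcal/mol, the reaction energy to +8.4 kcal/mol. The saddle point has C8-O4 at 2.05 Å (bond order 0.26) and S7-C5 at 2.21 Å (bond order 0.52). The 201 steps of its class, computed alike, have a median of 62% for how far the two breaking bonds have come at the saddle point, and eight of ten lie between 61% and 63%; here it is 63% on the mean: this step lies at the upper edge of that span, within a point of its end. Halved at the median of their reaction energies, +8.4 kcal/mol, these steps show a median of 62% at the saddle points of the less uphill half and of 62% in the other half: within a point of each other: in this class the two halves do not part; this step is of the less uphill half. Its class beside two others computed alike, in the order of their median reaction energies; each gives that median and the median of how far the bonds have come at the saddle points: a 1,3-dipolar cycloaddition of a nitrile ylide to an alkene, 168 steps: -61.8 kcal/mol, 23%; a ring closure of an alpha-diazoimine to a 1,2,3-triazole, 70 steps: -21.4 kcal/mol, 20%; this step's class, 201 steps: +8.4 kcal/mol, 62%. In 100 of every 100 steps of this step's class the bond that stands in C8-O4's place is further along at the saddle point than the one in S7-C5's, in 0 the other way round; in 0 the two are level or no call can be made; in this step C8-O4 is the further along. Eight of ten or more of the steps of this step's class keep within one point of its median; allow for as much on a next step of the class. At the more reliable ωB97M-V/def2-TZVP the median reaction energy for this step's class would be about +17 kcal/mol in place of +8.4 kcal/mol. At ωB97M-V/def2-TZVP the median reaction energy for the 1,3-dipolar cycloaddition of a nitrile ylide to an alkene would be about -70 kcal/mol in place of -61.8 kcal/mol.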